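In `CCC[C:8]1=[CH:1]CCC1`, C8 of the ring double bond carries a propyl chain, and C1, the other carbon of that double bond, carries one hydrogen. Both carbons also belong to a ring of five carbon atoms. The other molecule, `[N-:7]=[N+:6]=[O:3]`, is a chain of three atoms with no substituent on it: O3 stands at one end, N7 at the other, and N6 in the middle. N6 bears the positive formal charge and N7 the negative one. Drawn in full, the step is `[N-:7]=[N+:6]=[O:3].CCC[C:8]1=[CH:1]CCC1>>CCC[C@@:8]12CCC[C@@H:1]1[O:3][N:6]=[N:7]2`.

As drawn, from left to right, this step is a 1,3-dipolar cycloaddition of nitrous oxide to an alkene.

Which atoms end up joined? Two bonds form, O3-C1 and N7-C8. O3 lands on the carbon with the hydrogen, and N7 lands on the carbon with the propyl chain. C1-C8 drops to a single bond. O3-N6 drops to a single bond. The new ring holds five atoms: O3, N6, N7, C8 and C1.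

How high is the saddle point on the way from the two molecules to that ring? A figure for it needs its terms named. Energies are given in electronic energy at ωB97M-V/def2-TZVP//B3LYP-D3(BJ)/def2-SVP in the gas phase and a barrier is counted from the separated molecules, unless something else is named. On that footing, the calculation finds a barrier of 27.1 kcal/mol at ωB97M-V/def2-TZVP//B3LYP-D3(BJ)/def2-SVP in the gas phase, in electronic energy, above the separated molecules.

Is that the one figure for this saddle point, or does it move with the level of theory while the structures stay as they are? Side by side, on the geometries optimised at B3LYP-D3(BJ)/def2-SVP, the saddle point's and those of the minima on both sides, the barrier in electronic energy above the separated molecules in the gas phase comes to 21.7 kcal/mol at B3LYP-D3(BJ)/def2-SVP, 24.9 kcal/mol at M06-2X/6-31G(d), 30.3 kcal/mol at M06-2X/def2-TZVP, 26.4 kcal/mol at ωB97X-D/def2-SVP and 27.1 kcal/mol at ωB97M-V/def2-TZVP.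

How far does each level stand from the one that supplied the geometries? Each shift here is counted against that one level. Going from B3LYP-D3(BJ)/def2-SVP to M06-2X/6-31G(d)//B3LYP-D3(BJ)/def2-SVP, in electronic energy in the gas phase, raises the barrier, counted from the separated molecules, by 3.2 kcal/mol. In the same way, going from B3LYP-D3(BJ)/def2-SVP to M06-2X/def2-TZVP//B3LYP-D3(BJ)/def2-SVP, in electronic energy in the gas phase, raises the barrier, counted from the separated molecules, by 8.6 kcal/mol. Likewise, going from B3LYP-D3(BJ)/def2-SVP to ωB97X-D/def2-SVP//B3LYP-D3(BJ)/def2-SVP, in electronic energy in the gas phase, raises the barrier, counted from the separated molecules, by 4.7 kcal/mol.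

Where does the step lead once the ring is closed? The step carries a reaction energy of -13.3 kcal/mol at ωB97M-V/def2-TZVP//B3LYP-D3(BJ)/def2-SVP in the gas phase, in electronic energy, between the minima at the two ends of the path. The same path carries a reaction energy of -7.1 kcal/mol at B3LYP-D3(BJ)/def2-SVP in the gas phase, in electronic energy, between the minima at the two ends of the path.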